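The ring in which the bonds change has five atoms at the saddle point, and they can be picked out of the labelled reaction `CC(C)/[CH:1]=[S+:5]/[O-:2].CO[C:8](C)=[CH2:7]>>CO[C@:8]1(C)[O:2][S:5][C@H:1](C(C)C)[CH2:7]1`. C1, S5 and O2 come from `CC(C)/[CH:1]=[S+:5]/[O-:2]`, and C7 and C8 come from `[CH2:7]=[C:8](C)OC`. C1 carries the isopropyl group and is doubly bonded to S5, which carries O2. C7 is the methylene end of the alkene, and C8 carries a methyl and a methoxy group.

Which bonds must change to turn these two molecules into the product `CO[C@@:8]1(C)[CH2:7][C@@H:1](C(C)C)[S:5][O:2]1`? C1-C7 forms and O2-C8 forms, and these two new bonds close the ring. C1-S5 drops to a single bond, and C7-C8 drops to a single bond. The step drawn here, read from left to right, is a 1,3-dipolar cycloaddition of a sulfine (a thiocarbonyl oxide) to an alkene. This sulfine has two forms, and this step starts from the one with the larger group on carbon across from the oxygen; its barrier and reaction energy count from that form alone.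

Where does the structure of the saddle point come from? The saddle point and the minima on both sides were optimised at B3LYP-D3(BJ)/def2-SVP, and the transition state is exo. Every other level here is a single point on those geometries.

How high is the barrier at the geometry's own level? For what comes next, unless something else is named, barriers are counted from the separated molecules and given in electronic energy, in the gas phase, at B3LYP-D3(BJ)/def2-SVP. The calculation gives a barrier that comes to 3.7 kcal/mol in electronic energy above the separated molecules at B3LYP-D3(BJ)/def2-SVP in the gas phase. The whole step, from the reactants to the ring, carries a reaction energy that comes to -48.3 kcal/mol in electronic energy between the separate, relaxed molecules of the two sides at B3LYP-D3(BJ)/def2-SVP in the gas phase.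

What does M06-2X/def2-TZVP give for the barrier? Single points on those geometries return a barrier that comes to 14.4 kcal/mol in electronic energy above the separated molecules at M06-2X/def2-TZVP//B3LYP-D3(BJ)/def2-SVP in the gas phase. For the whole step, the same geometries yield a reaction energy that comes to -38.9 kcal/mol in electronic energy between the separate, relaxed molecules of the two sides at M06-2X/def2-TZVP//B3LYP-D3(BJ)/def2-SVP in the gas phase. How large is the shift against the geometry's own level? Going from B3LYP-D3(BJ)/def2-SVP to M06-2X/def2-TZVP//B3LYP-D3(BJ)/def2-SVP, in electronic energy in the gas phase, raises the barrier, counted from the separated molecules, by 10.7 kcal/mol.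

The last question goes to PBE0-D3(BJ)/def2-TZVP: what does it give on these geometries? Single points on the same geometries return a barrier that comes to 12.3 kcal/mol in electronic energy above the separated molecules at PBE0-D3(BJ)/def2-TZVP//B3LYP-D3(BJ)/def2-SVP in the gas phase. The whole step then carries a reaction energy that comes to -36.8 kcal/mol in electronic energy between the separate, relaxed molecules of the two sides at PBE0-D3(BJ)/def2-TZVP//B3LYP-D3(BJ)/def2-SVP in the gas phase. And the shift against the geometry's own level? Going from B3LYP-D3(BJ)/def2-SVP to PBE0-D3(BJ)/def2-TZVP//B3LYP-D3(BJ)/def2-SVP, in electronic energy in the gas phase, raises the barrier, counted from the separated molecules, by 8.6 kcal/mol. Endo and exo go by the alkene's methyl group here, and not by its ether group.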